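I begin with the drawing and nothing else. The difluoromethyl member is `C[Se@@:9](=[O:6])[C:4](C)(C)[CH2:8]CC(F)F>>C[Se:9][OH:6].C[C:4](C)=[CH:8]CC(F)F`. The methyl member starts from `CCCC(C)(C)[Se@](C)=O`, and the labels mean the same in both.

What sits on the reacting atoms? C4 carries two methyl groups and Se9. Se9 carries O6, drawn with a double bond, and one methyl group. C8 is a methylene joined to C4. It carries H8, a second hydrogen and one further carbon. That further carbon is another methylene, and it takes no part in the reaction as drawn.

Now I write down what has to change. H8-O6 forms. H8-C8 breaks. C4-Se9 breaks. C8-C4 rises to a double bond, and Se9-O6 drops to a single bond. One fragment keeps Se9, its methyl group, O6 and H8. The other is the alkene.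

Where is the one change? It stands at the end of the chain. The difluoromethyl group is bonded to that second methylene, two bonds from C8. In the methyl member a plain methyl group stands in the same place. So the change sits on no reacting atom, but on a carbon next to one. I keep that in mind.

The forecaster pictured H8 moving to O6 as a proton-like species, with negative character gathering on C8. It expected the difluoromethyl group to pull electron density from C8 through the intervening methylene. It expected the methyl group to push weakly the other way. The forecaster reasoned that withdrawal from C8 would steady this charge and would lower the barrier. The forecaster concluded that the difluoromethyl member should have the lower barrier, by a gap that the intervening methylene would reduce.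

Unless the sentence names something else, read every energy as electronic energy at ωB97M-V/def2-TZVP on geometries from B3LYP-D3(BJ)/def2-SVP in the gas phase and every barrier as measured from the reactant at its lowest located minimum. The direction: the blind forecast that the difluoromethyl member would have the lower barrier holds: the barrier in electronic energy above the reactant at its lowest located minimum at ωB97M-V/def2-TZVP//B3LYP-D3(BJ)/def2-SVP in the gas phase for the difluoromethyl member, 23.7 kcal/mol, is lower than that for the methyl member, 25.1 kcal/mol. The blind forecast of 1.2 kcal/mol for the gap by which the difluoromethyl member would lie below the other, both barriers taken in electronic energy above the reactant at its lowest located minimum at ωB97M-V/def2-TZVP//B3LYP-D3(BJ)/def2-SVP in the gas phase, came out 0.2 kcal/mol too small, which counts as a hit.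

I want that difference stated once for the pair. In the calculation, the barrier in electronic energy above the reactant at its lowest located minimum at ωB97M-V/def2-TZVP//B3LYP-D3(BJ)/def2-SVP in the gas phase of the methyl member lies 1.4 kcal/mol above that of the difluoromethyl member.

Now I go to the transition states, one bond at a time. The chain with the change hangs on C8. My next question is H8-C8, and with it H8-O6, the other bond to H8. By bond order is meant the Wiberg bond order in the IAO basis, at B3LYP-D3(BJ)/def2-SVP. H8-C8 and H8-O6 are about equally far along at the transition state of the difluoromethyl member. H8-C8 and H8-O6 are about equally far along at the transition state of the methyl member.

Then I turn to C4-Se9, and to the distances of all three bonds. The two members are about the same in the H8-O6 distance, the H8-C8 distance, the C4-Se9 distance, the share of its change in bond order that H8-O6 has made, the share of its change in bond order that H8-C8 has made and the share of its change in bond order that C4-Se9 has made, all at the transition state.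

Where on the path does the saddle point stand? The transition state is central in both members.

Where does the step end? The calculation takes the difluoromethyl member to a reaction energy for the difluoromethyl member of -0.2 kcal/mol in electronic energy between the separate, relaxed molecules of the two sides at ωB97M-V/def2-TZVP//B3LYP-D3(BJ)/def2-SVP in the gas phase. The methyl member comes to a reaction energy for the methyl member of 0.8 kcal/mol in electronic energy between the separate, relaxed molecules of the two sides at ωB97M-V/def2-TZVP//B3LYP-D3(BJ)/def2-SVP in the gas phase.

One more pair of barriers remains in the calculation, and I set it down last. The barrier in electronic energy above the reactant at its lowest located minimum at B3LYP-D3(BJ)/def2-SVP in the gas phase for the difluoromethyl member, 17.1 kcal/mol, and that for the methyl member, 17.0 kcal/mol, are about the same.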